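A: Start from the drawing, `C[C:1](C)([C:5](O)=[O:8])[CH2:9]N`. C1 is a quaternary carbon that carries two methyl groups, the carboxyl carbon C5 and the methylene C9. C9 bears the amino group. C5 holds a hydroxyl group and the carbonyl oxygen O8.

B: And the product?

A: `C[C:1]1(C)[O:8][C@:5]1(O)[CH2:9]N`. A three-membered ring of C1, O8 and C5 has closed. The aminomethyl group now sits on C5, next to the hydroxyl group.

B: So which bonds have to change?

A: C9-C5 forms, C1-O8 forms, and C1-C9 breaks. C5-O8 drops to a single bond. The reacting atoms C1, C5, O8 and C9 make a ring of four atoms at the transition state.

B: What would one say with the structures alone?

A: A forecaster tried it blind. The forecaster reasoned that O8 can reach C1 only once C1 has given up electron density. It therefore expected C1-C9 to stretch before C9-C5 builds up, and it thought that the two methyl groups would support positive character on C1. The forecaster pictured the closure by O8 as a separate motion, so that the path should show a migration phase and then a ring-closing phase. The forecaster argued that the product trades a carboxylic acid for a small ring, so the transition state should lie toward the product side. The barrier was expected to be very high, since a carbon-carbon bond must be given up along with the carbonyl double bond.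

B: Then walk me along the path. Conventions, please.

A: For the energies, the level is B3LYP-D3(BJ)/def2-SVP in the gas phase and the energies are given in electronic energy, unless something else is named; a barrier is counted from the minimum at the reactant end of the path. For the bonds, the bond orders are of Wiberg's kind, in the IAO basis and the charges are IAO charges.

B: Where do C9 and O8 stand near the beginning of the stretch?

A: 26% into the stretch of the path in which the bonds change, the electronic energy at B3LYP-D3(BJ)/def2-SVP in the gas phase stands at 44.5 kcal/mol above the minimum at the reactant end of the path; C9-C5 is 2.28 Å long (bond order 0.10), C1-O8 is 2.39 Å long (0.09), C1-C9 is 2.24 Å long (0.51).

B: Next I would look at the top. Where is it?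

A: The transition state comes at 63% of the stretch of the path in which the bonds change. The climb to it comes out as a barrier of 82.5 kcal/mol in electronic energy above the minimum at the reactant end of the path at B3LYP-D3(BJ)/def2-SVP in the gas phase. On the same geometries the second method yields a barrier of 83.1 kcal/mol in electronic energy above the minimum at the reactant end of the path at ωB97M-V/def2-TZVP//B3LYP-D3(BJ)/def2-SVP in the gas phase.

B: How does that sit with the blind figure?

A: The blind forecast of 75.0 kcal/mol for the barrier in electronic energy above the minimum at the reactant end of the path at B3LYP-D3(BJ)/def2-SVP in the gas phase lies 7.5 kcal/mol under the calculated value.

B: And the place of the saddle point?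

A: On that question, the blind forecast that the transition state would be late holds: judged by how far the bond changes have come, the transition state is late.

B: Now the oxygen. How does C1-O8 fare against the migration?

A: As for the breaking bond, along the path C1-O8 lags behind C1-C9. For the bond that C9 makes, along the path C1-O8 lags behind C9-C5.

B: Is there a pause between migration and closure?

A: The shape of the path: the blind forecast that the path would run in two stages does not hold: the path has a single stage.

B: Which of the two bonds at C9 moves first?

A: The forecast that C1-C9 would change before C9-C5 along the path has the numbers leaning its way: they put C1-C9 ahead, though not by enough on every measure for a firm call.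

B: Then show me the three-membered ring at the product end of the stretch.

A: 99% into the stretch of the path in which the bonds change, the electronic energy at B3LYP-D3(BJ)/def2-SVP in the gas phase stands at 58.4 kcal/mol above the minimum at the reactant end of the path; C9-C5 is 1.51 Å long (bond order 0.96), C1-O8 is 1.73 Å long (0.75), C1-C9 is 2.61 Å long (0.01).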